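The question: how high is the barrier of the step `CO[C:3](=[CH2:8])[O:6][CH2:4][C:7](c1ccccn1)=[CH2:2]>>CO[C:3]([CH2:8][CH2:2][C:7](c1ccccn1)=[CH2:4])=[O:6]`, and by how much does that number differ from one level of theory to another?

C3 carries a methoxy group and O6, and a double bond joins it to the methylene end C8. O6 leads on to the methylene carbon C4, and C4 is bonded to C7. C7 carries a pyridine ring, and a double bond joins it to the methylene end C2. In the product, C3 is the carbonyl carbon of a methyl ester with O6 as its carbonyl oxygen, a chain of the two methylene carbons C8 and C2 runs from C3 to C7, and C7 still bears the pyridine ring, now with C4 as its methylene end.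

C8-C2 forms and O6-C4 breaks. C3-O6 rises to a double bond and C4-C7 rises to a double bond, while C8-C3 drops to a single bond and C7-C2 drops to a single bond. The step drawn here, read from left to right, is a Claisen-type [3,3]-sigmatropic rearrangement of an allyl vinyl or allyl aryl ether, sulfide or amine. At the saddle point the reacting atoms form a ring of six atoms, in a boat shape.

The saddle point and the minima on both sides were optimised at B3LYP-D3(BJ)/def2-SVP in the gas phase, and every other level here is a single point on those structures. Two things are open. How high does the saddle point lie above the reactant, and where does the product lie relative to it? And what happens to these answers at each other level?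

What follows is electronic energy at B3LYP-D3(BJ)/def2-SVP in the gas phase, with each barrier counted from the reactant at its lowest located minimum, wherever nothing else is named. For the level of the structures themselves, the calculation finds a 19.0 kcal/mol barrier in electronic energy above the reactant at its lowest located minimum at B3LYP-D3(BJ)/def2-SVP in the gas phase. The same level assigns the step a reaction energy of -35.9 kcal/mol in electronic energy between the reactant and the product, each at its lowest located minimum at B3LYP-D3(BJ)/def2-SVP in the gas phase.

Keeping the basis set, the next level to take is B3LYP/def2-SVP. The step has a 23.3 kcal/mol barrier in electronic energy above the reactant at its lowest located minimum at B3LYP/def2-SVP//B3LYP-D3(BJ)/def2-SVP in the gas phase. Put as a shift, with B3LYP-D3(BJ)/def2-SVP as the reference, B3LYP/def2-SVP//B3LYP-D3(BJ)/def2-SVP gives a barrier, counted from the reactant at its lowest located minimum, that is 4.3 kcal/mol higher, in electronic energy in the gas phase. The product side comes out with a reaction energy of -35.6 kcal/mol in electronic energy between the reactant and the product, each at its lowest located minimum at B3LYP/def2-SVP//B3LYP-D3(BJ)/def2-SVP in the gas phase.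

Then one basis set gives way to another, at B3LYP-D3(BJ)/6-31G(d). On those same geometries the step has a 17.0 kcal/mol barrier in electronic energy above the reactant at its lowest located minimum at B3LYP-D3(BJ)/6-31G(d)//B3LYP-D3(BJ)/def2-SVP in the gas phase. Again as a shift, with B3LYP-D3(BJ)/def2-SVP as the reference, B3LYP-D3(BJ)/6-31G(d)//B3LYP-D3(BJ)/def2-SVP gives a barrier, counted from the reactant at its lowest located minimum, that is 2.0 kcal/mol lower, in electronic energy in the gas phase. The step as a whole then has a reaction energy of -37.8 kcal/mol in electronic energy between the reactant and the product, each at its lowest located minimum at B3LYP-D3(BJ)/6-31G(d)//B3LYP-D3(BJ)/def2-SVP in the gas phase.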